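Question: what does "the barrier" mean for the exo cycloaddition `Cl[c:4]1o[cH:8][cH:9][cH:3]1.O=C1C=CC(=O)[CH:2]=[C:7]1F>>O=C1C=CC(=O)[C@H:2]2[C@H:8]3O[C@:4](Cl)([CH:3]=[CH:9]3)[C@@:7]12F`, and how does its value depend on how it is quoted?

Start from the structures as drawn. In `Cl[c:4]1o[cH:8][cH:9][cH:3]1` the ring oxygen joins C4 and C8; C4 carries a chlorine atom, C8 a hydrogen atom. In `O=C1C=CC(=O)[CH:2]=[C:7]1F` C7 carries a fluorine atom and C2 a hydrogen atom, and each of these two carbons sits next to a carbonyl group. C4-C7 forms and C8-C2 forms, and the reacting atoms make a ring of six atoms at the transition state. C4-C3, C9-C8 and C7-C2 each drop to a single bond, and C3-C9 rises to a double bond, while the oxygen atom ends as a bridge in `O=C1C=CC(=O)[C@@]2(F)[C@@H]1[C@@H]1C=C[C@@]2(Cl)O1`.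

The forecaster reasoned that the two carbonyl groups and the fluorine atom would leave the reacting double bond of the quinone hungry for electrons. It reasoned that the five-membered ring would resist giving up its delocalisation, and that the chlorine atom would damp it somewhat. From this balance the forecaster expected a moderate climb. For the reaction energy the forecaster argued that the lost delocalisation and the tension of the oxygen bridge should limit the energy released.

Before any energy the convention must be fixed: the level is ωB97M-V/def2-TZVP//B3LYP-D3(BJ)/def2-SVP in the gas phase and the energies are given in electronic energy, unless something else is named; a barrier is counted from the separated molecules. Under that convention the saddle point stands for an 18.0 kcal/mol barrier in electronic energy above the separated molecules at ωB97M-V/def2-TZVP//B3LYP-D3(BJ)/def2-SVP in the gas phase. The blind forecast of 16.0 kcal/mol for the barrier in electronic energy above the separated molecules at ωB97M-V/def2-TZVP//B3LYP-D3(BJ)/def2-SVP in the gas phase lies 2.0 kcal/mol under the calculated value and counts as a hit. Across the whole step the calculation finds a reaction energy of -11.5 kcal/mol in electronic energy between the separate, relaxed molecules of the two sides at ωB97M-V/def2-TZVP//B3LYP-D3(BJ)/def2-SVP in the gas phase. On the balance of the two sides, the blind forecast of -13.0 kcal/mol for the reaction energy in electronic energy between the separate, relaxed molecules of the two sides at ωB97M-V/def2-TZVP//B3LYP-D3(BJ)/def2-SVP in the gas phase lies 1.5 kcal/mol under the calculated value and counts as a hit.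

Now the kind of energy. With the vibrational ground state included, going from electronic energy to electronic energy with zero-point energy at B3LYP-D3(BJ)/def2-SVP in the gas phase moves the barrier, counted from the separated molecules, by 0.8 kcal/mol, which counts as about the same. The enthalpy of activation is the difference in enthalpy between the transition state and the reactants, that is, the electronic energy with zero-point and thermal terms added. Here going from electronic energy to enthalpy at B3LYP-D3(BJ)/def2-SVP in the gas phase moves the barrier, counted from the separated molecules, by 0.3 kcal/mol, which counts as about the same. For the free energy, going from electronic energy to free energy (harmonic, 1 atm) at B3LYP-D3(BJ)/def2-SVP in the gas phase raises the barrier, counted from the separated molecules, by 14.5 kcal/mol. The same saddle point then carries a 32.5 kcal/mol barrier in free energy (harmonic, 1 atm) above the separated molecules at ωB97M-V/def2-TZVP//B3LYP-D3(BJ)/def2-SVP in the gas phase. With the other treatment of the low modes it is a 33.0 kcal/mol barrier in free energy (low modes after Grimme, 1 atm) above the separated molecules at ωB97M-V/def2-TZVP//B3LYP-D3(BJ)/def2-SVP in the gas phase. At the other standard state the value becomes a 31.1 kcal/mol barrier in free energy (low modes after Grimme, 1 M) above the separated molecules at ωB97M-V/def2-TZVP//B3LYP-D3(BJ)/def2-SVP in the gas phase.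

Next the level of theory: keeping the structures of the saddle point and of the minima on both sides as B3LYP-D3(BJ)/def2-SVP gave them, the barrier in electronic energy above the separated molecules in the gas phase is 13.9 kcal/mol at B3LYP-D3(BJ)/def2-SVP, 13.9 kcal/mol at B3LYP-D3(BJ)/6-31G(d), 15.1 kcal/mol at M06-2X/6-31G(d), 10.3 kcal/mol at PBE0-D3(BJ)/def2-SVP and 18.0 kcal/mol at ωB97M-V/def2-TZVP. Against the geometry's own level, going from B3LYP-D3(BJ)/def2-SVP to M06-2X/6-31G(d)//B3LYP-D3(BJ)/def2-SVP, in electronic energy in the gas phase, raises the barrier, counted from the separated molecules, by 1.1 kcal/mol. For the remaining functional, going from B3LYP-D3(BJ)/def2-SVP to PBE0-D3(BJ)/def2-SVP//B3LYP-D3(BJ)/def2-SVP, in electronic energy in the gas phase, lowers the barrier, counted from the separated molecules, by 3.7 kcal/mol.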